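Seeing only the structures of `CS[C:1]1=[C:11](C)[C@H:2]2[O:4][C:6](=O)[C@:5]1(C(F)(F)F)[CH:3]=[CH:7]2>>O=[C:6]=[O:4].CS[c:1]1[c:5](C(F)(F)F)[cH:3][cH:7][cH:2][c:11]1C`, one would expect the two-atom bridge to leave as one unit. As drawn, from left to right, this step is a retro-Diels-Alder loss of carbon dioxide from the bicyclic adduct of a 2-pyrone and an alkyne. The reactant holds a six-membered carbon ring. C1 carries the methylthio group, C11 a methyl group and C5 the trifluoromethyl group. O4 and C6 span C2 and C5 as the bridge, and C6 also bears the carbonyl oxygen. C5-C6 and C2-O4 break, and the bridge departs as carbon dioxide.

The forecaster reasoned that the driving force would be large, since the carbon dioxide would be a very stable small molecule and the remaining ring would end up aromatic. It expected a barrier below that of a plain hydrocarbon cycloreversion because the developing ring should already be partly delocalized at the saddle point.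

What would the two breaking bonds look like at that point? The forecaster reasoned that breaking C2-O4 would place positive charge at C2, next to the C7-C3 double bond, while the carboxylate end would carry the negative charge. It mistakenly thought that breaking C5-C6 would instead put cationic character at C5, which the trifluoromethyl group there would disfavour; in fact, polar cleavage of that bond would normally leave anionic character at C5, which that group stabilizes. The forecaster judged that C2-O4 should be clearly stretched at the saddle point and that C5-C6 should be stretched less. Both bonds should be substantially but incompletely broken there. The forecaster concluded that the transition state would be central, about midway between reactant and product.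

Turning to the calculation, unless something else is named, an energy here is an electronic energy at ωB97M-V/def2-TZVP on geometries from B3LYP-D3(BJ)/def2-SVP in the gas phase, and a barrier is counted from the reactant at its lowest located minimum. For the overall change, the calculation has a reaction energy in electronic energy between the separate, relaxed molecules of the two sides at ωB97M-V/def2-TZVP//B3LYP-D3(BJ)/def2-SVP in the gas phase that comes to -42.3 kcal/mol. The height of the climb is the next question. On the geometries optimised at B3LYP-D3(BJ)/def2-SVP, the saddle point's and those of the minima on both sides, the barrier in electronic energy above the reactant at its lowest located minimum in the gas phase comes to 16.2 kcal/mol at B3LYP-D3(BJ)/def2-SVP, 15.6 kcal/mol at B3LYP-D3(BJ)/6-31G(d), 14.7 kcal/mol at B3LYP-D3(BJ)/def2-TZVP, 21.7 kcal/mol at ωB97X-D/def2-SVP and 21.5 kcal/mol at ωB97M-V/def2-TZVP. The blind forecast of 28.0 kcal/mol for the barrier in electronic energy above the reactant at its lowest located minimum at ωB97M-V/def2-TZVP//B3LYP-D3(BJ)/def2-SVP in the gas phase came out 6.5 kcal/mol too high.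

The geometry of the saddle point comes next, one bond at a time. The path takes C5-C6 from a C5-C6 distance of 1.56 Å at the reactant end of the path to a C5-C6 distance of 1.80 Å at the transition state. The forecast of 2.05 Å for C5-C6 came out 0.25 Å too long. On the other side of the bridge, the path takes C2-O4 from a C2-O4 distance of 1.46 Å at the reactant end of the path to a C2-O4 distance of 1.93 Å at the transition state. The forecast of 2.25 Å for C2-O4 came out 0.32 Å too long.

Bond orders come next, and charges are IAO charges and bond orders are Wiberg bond orders in the IAO basis, at B3LYP-D3(BJ)/def2-SVP. The bond order of C5-C6 at the transition state, 0.61, is larger than that of C2-O4, 0.44. C5-C6 has made 31% of its change in bond order at the transition state, and C2-O4 has made 51% of its change in bond order. At the transition state, C5-C6 is less advanced than C2-O4. The two ring bonds drawn double in the reactant stand at a bond order of 1.70 for C3-C7 at the transition state and a bond order of 1.65 for C1-C11. At C5, the ring bonds drawn single stand at a bond order of 1.10 for C5-C3 and a bond order of 1.06 for C5-C1. At C2, those drawn single stand at a bond order of 1.18 for C7-C2 and a bond order of 1.13 for C2-C11. In the leaving bridge, the saddle point has a bond order of 1.42 for O4-C6. On average the two breaking bonds stand at 41% of their change in bond order, alongside a synchronicity of 0.76 at the transition state. The path has a single stage. The blind forecast that the transition state would be central holds: the saddle point is central.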